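`C[C:9]#[N+:7][CH2-:5].CC[C:6]#[CH:1]>>CC[C:6]1=[CH:1][CH2:5][N:7]=[C:9]1C`

`C[C:9]#[N+:7][CH2-:5].O=[N+]([O-])c1ccc([C:6]#[CH:1])cc1>>C[C:9]1=[N:7][CH2:5][CH:1]=[C:6]1c1ccc([N+](=O)[O-])cc1`

One class holds both reactions shown: taken from left to right as drawn, either one is a 1,3-dipolar cycloaddition of a nitrile ylide to an alkyne.

One change between the two: the group on C6 is ethyl in the ethyl member and 4-nitrophenyl in the 4-nitrophenyl member. Left-hand side of each: the same nitrile ylide plus a terminal alkyne. In the ylide, C9 carries a methyl group and is triple-bonded to N7, which has the formal plus charge; N7 is bonded to the methylene end C5, which has the formal minus charge. In the alkyne, C1 is the terminal carbon and C6 is the carbon bearing the group. Right-hand side of each: one molecule, with a five-membered ring made of C6, C1, C5, N7 and C9. Two new bonds are there, both between the former partners: C9-C6 and C5-C1. Nothing breaks as drawn. C6-C1 is drawn triple on the left and double in the ring, and the carbon-nitrogen bond between C9 and N7 is likewise triple on the left and double on the right. The formal charges on N7 and C5 are gone on the right. The changed group sits directly on C6, an atom whose bonds change, on both sides: on an alkyne carbon at the left, on a ring carbon bonded to C9 and C1 at the right. In the ethyl member, the methylene carbon of the ethyl group is the atom bonded to C6. In the 4-nitrophenyl member, a benzene-ring carbon is bonded to C6, and the nitro group stands para to that carbon, on no atom whose bonds change.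

Structures are not part of the comparison: reactants and products are those optimised at B3LYP-D3(BJ)/def2-SVP for both levels; lower means more negative or less positive, and a lower member is named only where the two differ by more than 1.0 kcal/mol; only the level changes; the reaction energies stay electronic and in the gas phase; right-hand side less left-hand side, taken between the separate, relaxed molecules of the two sides: that is either member's reaction energy. At B3LYP/def2-SVP the ethyl member shows a reaction energy of -86.6 kcal/mol, the 4-nitrophenyl member one of -85.2 kcal/mol; the ethyl member's reaction energy is the lower of the two, by 1.4 kcal/mol. At B3LYP-D3(BJ)/def2-SVP the reaction energy of the ethyl member is -93.1 kcal/mol and that of the 4-nitrophenyl member -92.6 kcal/mol; the two differ by 0.5 kcal/mol: too close to call. The difference, the 4-nitrophenyl member's reaction energy less the ethyl member's, is itself a reaction energy: that of a formal exchange, the 4-nitrophenyl member's reaction run forwards and the ethyl member's run backwards. Putting B3LYP-D3(BJ)/def2-SVP in place of B3LYP/def2-SVP shifts the ethyl member's reaction energy by -6.5 kcal/mol and the 4-nitrophenyl member's by -7.4 kcal/mol; the difference was +1.4 kcal/mol and becomes +0.5 kcal/mol: a change of 0.9 kcal/mol. For this class the count runs over 330 pairs, which draw on 305 reactions: the median sizes are 7.0 kcal/mol for the shift of a reaction energy and 0.7 kcal/mol for the change of a difference; in eight pairs out of ten the change stays at 1.4 kcal/mol or less; ranking is possible at B3LYP/def2-SVP for 218 pairs: at B3LYP-D3(BJ)/def2-SVP the ranking comes out the same in 161, opposite in 1, too close to call in 56; the pairs counted for the class include this pair. For one more pair from the class, carry the difference at B3LYP/def2-SVP over unchanged; eight times out of ten the difference at B3LYP-D3(BJ)/def2-SVP lies within 1.4 kcal/mol of that; the ranking is kept in 161 of 218 ranked pairs; one reaction energy alone shifts by 7.0 kcal/mol in the median, at least double the 0.7 kcal/mol of a difference; the accuracy of either level is not what these counts test. The rule, applied to this pair, misses by 0.9 kcal/mol, within the 1.4 kcal/mol allowed; the ranking that can be given at B3LYP/def2-SVP, with the ethyl member lower, is too close to call at B3LYP-D3(BJ)/def2-SVP.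

How often such an estimate holds was counted on some computed cases of the class; for further cases it may hold less often.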